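A: Start from `[H]/[N:7]=[C:4](\[C:3](N)=O)[CH:6]=[C:9](N)N`. C4 is an imine carbon: it is double-bonded to N7, which bears a hydrogen, and it carries the carboxamide carbon C3. C4 is also joined to C6, a carbon with one hydrogen, and C6 is double-bonded to C9, which bears two amino groups.

B: And the product?

A: `N[C:3](=O)[C:9](N)(N)[CH:6]=[C:4]=[NH:7]`. The carboxamide group now sits on C9, which keeps both amino groups. So C3-C9 forms and C3-C4 breaks. As drawn, C4-C6 rises to a double bond and C9-C6 drops to a single bond, which leaves C4 doubly bonded on both sides.

B: What shape does the saddle point have?

A: Four of the five labelled atoms form a ring there, and N7 is the atom outside it.

B: What would one expect from the structures alone?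

A: The forecaster reasoned, mistakenly, that C9 should be a nucleophilic carbon, since it carries two amino groups; those groups in fact make C6 the nucleophilic carbon. It thought that C3 should be electrophilic as a carbonyl carbon. So it expected C9 to attack C3, with C3-C9 changing earlier than C3-C4. The forecaster pictured two stages around a single transition state: an addition would come, then a cleavage.

B: And the position of that transition state?

A: The forecaster judged the product to be unfavourable, and so it expected a late transition state. For the height, the forecaster argued that the shift would lack orbital help, and it expected the amino groups on C9 to ease the climb somewhat.

B: Then let us walk the path. Conventions, please.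

A: On energies, what follows is electronic energy at B3LYP-D3(BJ)/def2-SVP in the gas phase wherever nothing else is named, with each barrier counted from the minimum at the reactant end of the path. On bonding, bond orders are Wiberg bond orders in the IAO basis.

B: Look at C3 in the middle of the stretch, between its old partner and its new one.

A: There, at 50% of the stretch of the path in which the bonds change the electronic energy at B3LYP-D3(BJ)/def2-SVP in the gas phase is 68.3 kcal/mol above the minimum at the reactant end of the path, with C3-C9 at 2.48 Å (bond order 0.15), C3-C4 at 2.41 Å (0.26).

B: Where does the top lie?

A: The transition state lies at 53% of the stretch of the path in which the bonds change. On its character, the blind forecast that the transition state would be late does not hold: judged by how far the bond changes have come, the transition state is central.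

B: How high is it?

A: The path's summit corresponds to a barrier in electronic energy above the minimum at the reactant end of the path at B3LYP-D3(BJ)/def2-SVP in the gas phase that comes to 68.4 kcal/mol. A single-point energy on the same geometry yields a barrier in electronic energy above the minimum at the reactant end of the path at ωB97M-V/def2-TZVP//B3LYP-D3(BJ)/def2-SVP in the gas phase that comes to 71.5 kcal/mol.

B: Against the estimate?

A: The blind forecast of 42.0 kcal/mol for the barrier in electronic energy above the minimum at the reactant end of the path at B3LYP-D3(BJ)/def2-SVP in the gas phase came out 26.4 kcal/mol too low.

B: Now the sequence of the two bonds at C3.

A: The blind forecast that C3-C9 would change before C3-C4 along the path has the numbers leaning against it: they put the breaking of C3-C4 ahead, though not by enough on every measure for a firm call.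

B: Does the path divide into parts?

A: As to its shape, the forecast that the path would run in two stages does not hold: along the path the bonds change in one stage.

B: Finish at the product end. What surrounds C3 there?

A: Close to the end, at 97% of the stretch of the path in which the bonds change the electronic energy at B3LYP-D3(BJ)/def2-SVP in the gas phase is 43.7 kcal/mol above the minimum at the reactant end of the path, with C3-C9 at 1.79 Å (bond order 0.77), C3-C4 at 2.86 Å (0.00).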